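`CC[C:9]1=[CH:2][CH2:4][S:8](=O)(=O)[C@H:1]1C`

Ten rings differ in one group on C9: how far apart do their barriers for losing sulfur dioxide lie? Start with what you can read off the drawing, and take the ethyl member as your model, `CC[C:9]1=[CH:2][CH2:4][S:8](=O)(=O)[C@H:1]1C>>CC/[C:9]([CH:2]=[CH2:4])=[CH:1]/C.O=[S:8]=O`. The drawn ring has five atoms. Walk around it and you meet S8, C4, C2, C9 and C1. S8 carries two oxygens, C2 and C9 share the double bond, and C1 carries a methyl group. What has to happen? C4-S8 and C1-S8 break, and sulfur dioxide leaves. The four ring carbons stay joined as a chain: C4-C2 rises to a double bond, C9-C1 rises to a double bond, and C2-C9 drops to a single bond. All ten members share this change.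

So what differs? Only the group on C9. Notice where that carbon stands: C9 is a direct neighbour of C1, C2 separates it from C4, and it has no bond to S8. Now sort the ten by the atom that binds the group to C9. Four members use a saturated carbon: methyl, ethyl, isopropyl and (methoxycarbonyl)methyl, `COC(=O)CC1=CCS(=O)(=O)[C@H]1C`, whose ester group stands one carbon out from the ring. Three use a carbon of a benzene ring: 2-methoxyphenyl, 3-methoxyphenyl and 4-methoxyphenyl, `COc1ccc(C2=CCS(=O)(=O)[C@H]2C)cc1`, and these three differ only in the place of the methoxy group. One uses a carbonyl carbon: ethoxycarbonyl, `CCOC(=O)C1=CCS(=O)(=O)[C@H]1C`. Two use another element: acetoxy binds through oxygen, `CC(=O)OC1=CCS(=O)(=O)[C@H]1C`, and acetyl(methyl)amino through nitrogen, `CC(=O)N(C)C1=CCS(=O)(=O)[C@H]1C`.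

How high is the climb, then? One convention for all that comes: barriers are counted from the minimum at the reactant end of the path; unless something else is named they are given in electronic energy, in the gas phase, at ωB97M-V/def2-TZVP//B3LYP-D3(BJ)/def2-SVP. Begin with two saturated carbons on C9: the barrier in electronic energy above the minimum at the reactant end of the path at ωB97M-V/def2-TZVP//B3LYP-D3(BJ)/def2-SVP in the gas phase for the (methoxycarbonyl)methyl member, 37.0 kcal/mol, is lower than that for the ethyl member, 38.8 kcal/mol. Now put a benzene ring beside the plain methyl group: the barrier in electronic energy above the minimum at the reactant end of the path at ωB97M-V/def2-TZVP//B3LYP-D3(BJ)/def2-SVP in the gas phase for the methyl member, 38.5 kcal/mol, is lower than that for the 2-methoxyphenyl member, 39.6 kcal/mol. Move the methoxy group to the next place and set that member beside the carbonyl carbon: the barrier in electronic energy above the minimum at the reactant end of the path at ωB97M-V/def2-TZVP//B3LYP-D3(BJ)/def2-SVP in the gas phase for the 3-methoxyphenyl member, 37.9 kcal/mol, and that for the ethoxycarbonyl member, 37.2 kcal/mol, are about the same. Next, oxygen on C9 against a branched carbon: the barrier in electronic energy above the minimum at the reactant end of the path at ωB97M-V/def2-TZVP//B3LYP-D3(BJ)/def2-SVP in the gas phase for the acetoxy member, 37.3 kcal/mol, and that for the isopropyl member, 37.7 kcal/mol, are about the same. The third place of the methoxy group comes out with a barrier for the 4-methoxyphenyl member of 37.6 kcal/mol in electronic energy above the minimum at the reactant end of the path at ωB97M-V/def2-TZVP//B3LYP-D3(BJ)/def2-SVP in the gas phase. And the nitrogen group? The lowest barrier in electronic energy above the minimum at the reactant end of the path at ωB97M-V/def2-TZVP//B3LYP-D3(BJ)/def2-SVP in the gas phase in the series is 34.7 kcal/mol, for the acetyl(methyl)amino member. Across all ten, the calculation finds a range of 4.9 kcal/mol between the lowest and the highest value of the barrier in electronic energy above the minimum at the reactant end of the path at ωB97M-V/def2-TZVP//B3LYP-D3(BJ)/def2-SVP in the gas phase in the series.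

Now look inside the saddle point. For what comes next, by bond order is meant the Wiberg bond order in the IAO basis, by charge the IAO charge, at B3LYP-D3(BJ)/def2-SVP. Where on the path does it stand? The transition state is central in all ten members. And how long are the two breaking bonds there? With a saturated carbon on C9, the optimised structures have lengths of 2.48 Å for C4-S8 and 2.18 Å for C1-S8 at the transition state of the methyl member, lengths of 2.46 Å for C4-S8 and 2.24 Å for C1-S8 at the transition state of the ethyl member and lengths of 2.46 Å for C4-S8 and 2.26 Å for C1-S8 at the transition state of the isopropyl member. With the ester group one carbon out, you find lengths of 2.43 Å for C4-S8 and 2.28 Å for C1-S8 at the transition state of the (methoxycarbonyl)methyl member. The three benzene rings bring lengths of 2.47 Å for C4-S8 and 2.24 Å for C1-S8 at the transition state of the 2-methoxyphenyl member, lengths of 2.46 Å for C4-S8 and 2.21 Å for C1-S8 at the transition state of the 3-methoxyphenyl member and lengths of 2.48 Å for C4-S8 and 2.17 Å for C1-S8 at the transition state of the 4-methoxyphenyl member. The carbonyl carbon on C9 brings lengths of 2.43 Å for C4-S8 and 2.28 Å for C1-S8 at the transition state of the ethoxycarbonyl member. Oxygen and nitrogen on C9 bring lengths of 2.49 Å for C4-S8 and 2.22 Å for C1-S8 at the transition state of the acetoxy member and lengths of 2.49 Å for C4-S8 and 2.17 Å for C1-S8 at the transition state of the acetyl(methyl)amino member.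

Does the C1-S8 distance at the transition state go along with the barrier?

Among the ten members, in ten of the seventeen pairs that differ in both, the lower barrier in electronic energy above the minimum at the reactant end of the path at ωB97M-V/def2-TZVP//B3LYP-D3(BJ)/def2-SVP in the gas phase goes with the shorter C1-S8 distance at the transition state, in the other seven with the longer: the two do not go one way together; in seven further pairs the barrier differs though that distance does not.

Turn now to the two breaking bonds inside one member. Take the plain methyl group: at the transition state of the methyl member, C1-S8 is less advanced than C4-S8. Take the benzene ring with the methoxy group at its third place: at the transition state of the 4-methoxyphenyl member, C4-S8 is further along than C1-S8. For the nitrogen group, at the transition state of the acetyl(methyl)amino member, C4-S8 is further along than C1-S8.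

One more quantity is worth your attention. The ethoxycarbonyl, acetoxy and acetyl(methyl)amino groups each hold a carbonyl, and you can compare them through the charge on C1. The calculation finds a charge of -0.15 e on C1 at the transition state of the ethoxycarbonyl member, a charge of -0.20 e on C1 at the transition state of the acetoxy member and a charge of -0.18 e on C1 at the transition state of the acetyl(methyl)amino member.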